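`COC(OC)[C:3]1=[CH:5][CH2:8][CH:10]=[CH:11][CH2:9]1`

Look at the bonds that have to be made and broken between H8, H9, C8 and C9 in this reaction: `COC(OC)[C:3]1=[CH:5][CH2:8][CH:10]=[CH:11][CH2:9]1>>COC(OC)[c:3]1[cH:5][cH:8][cH:10][cH:11][cH:9]1.[H][H]`. As drawn, from left to right, this step is a loss of dihydrogen from a cyclohexa-1,4-diene to an arene.

What do you have on the left? The reactant is `COC(OC)[C:3]1=[CH:5][CH2:8][CH:10]=[CH:11][CH2:9]1`, a six-membered carbon ring with two double bonds drawn in it, C5-C3 and C11-C10. Between those two double bonds stand the two methylene carbons, C8 and C9, opposite each other in the ring. You can count the hydrogens on them: C8 carries H8 and one other hydrogen, and C9 carries H9 and one other hydrogen.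

And on the right? You get two molecules: `COC(OC)c1ccccc1`, which has a benzene ring, and `[H][H]`, the dihydrogen molecule.

Now go through the changes one at a time. Which bonds are lost? H8-C8 breaks and C9-H9 breaks. Which bond is new? H8-H9 forms, and it is the only new bond in the step. That makes two bonds that break and one that forms, and the two hydrogens leave the ring as one molecule. Each of the carbons C8 and C9 keeps its other hydrogen.

What happens in the ring itself? All six ring bonds change their order. C8-C5, C8-C10, C3-C9 and C9-C11 are drawn single in the reactant, and each gains double-bond character. C5-C3 and C11-C10 are the two drawn double in the reactant, and in the product they are ring bonds of the benzene ring like the other four.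

Now, what does this step carry at the carbons that react? Look at C3. It bears the dimethoxymethyl group, a carbon with one hydrogen and two methoxy groups on it. C3 is bonded to C9, so this group stands next to one of the two carbons that give up a hydrogen. The group is drawn the same on both sides of the arrow, and its bonds stay out of the list of changes. What about the other neighbours? C9 has C11 as its second ring neighbour, and C8 has C5 and C10. Each of C5, C10 and C11 carries one hydrogen.

Counted from the minimum at the reactant end of the path, the energies are electronic, at B3LYP-D3(BJ)/def2-SVP in the gas phase; how far a bond has come is measured by the share made of its change in Wiberg bond order from end to end of the path. The barrier comes to 46.5 kcal/mol, the reaction energy to -2.2 kcal/mol. At the saddle point H8-H9 measures 1.03 Å (bond order 0.42), H8-C8 measures 1.50 Å (bond order 0.46) and C9-H9 measures 1.50 Å (bond order 0.46). On the mean the three forming and breaking bonds have come 48% of their way at the saddle point; the 45 steps of its class computed alike show a median of 47%, eight of ten between 46% and 48%: this step lies at the upper edge of that span. Of these steps the half with a reaction energy of -3.4 kcal/mol or under has its saddle points at a median of 46%, the other half at 48%: in this class the bonds have come less far at the saddle points of the more downhill steps; this step is of the less downhill half. From class to class: of the 87 classes computed alike, the third whose median reaction energies are the most downhill (-107.9 kcal/mol to -31.5 kcal/mol) has its classes' saddle points at a median of 27%, the middle third 39%, the third at the uphill end (-9.5 kcal/mol to +39.7 kcal/mol) 51%; this step's class, at -3.4 kcal/mol, is of the last third; for related steps textbooks know this direction, the more downhill the earlier the saddle point, as the Hammond postulate.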